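Study notes on this step, for later. What the forecaster had in front of it: `c1cc(-[c:1]2[cH:12][cH:2][c:9]([O:11][CH2:3][CH:6]=[CH2:4])[cH:13][cH:10]2)ccn1>>c1cc([C:1]2=[CH:12][C@H:2]([CH2:4][CH:6]=[CH2:3])[C:9](=[O:11])[CH:13]=[CH:10]2)ccn1`. The forecaster thought straight away of one concerted shift through a six-membered ring. As drawn, from left to right, this step is a Claisen-type [3,3]-sigmatropic rearrangement of an allyl vinyl or allyl aryl ether, sulfide or amine.

Reading the drawing: O11 sits on C9 of a benzene ring and carries the allyl chain C3, C6, C4. The pyridine ring hangs on C1, para to C9. C2-C4 forms and O11-C3 breaks. C9-O11 rises to a double bond, C3-C6 rises to a double bond, and C6-C4 drops to a single bond. In the product C2 carries a hydrogen and the allyl chain, now bound through C4, and C9 carries the ketone oxygen O11. C12-C1 and C10-C13 rise to double bonds in the new ring.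

The forecaster expected the transition state to pay for the lost ring stabilisation as well as for a partly bonded six-ring. It reasoned that the ordered cyclic arrangement would add a further cost in free energy. The forecaster thought the pyridyl group on C1 would be mildly withdrawing and would raise the barrier a little. The forecaster reasoned that bond breaking should run ahead of bond making. It pictured the carbon-oxygen bond as already stretched at the saddle point and the new carbon-carbon bond as still long. The forecaster judged that the product should be less stable for the same loss of ring stabilisation. It concluded that the transition state should lie roughly midway along the path.

Now the calculation. Unless the sentence names something else, read every energy as free energy (low modes after Grimme, 1 atm) at ωB97M-V/def2-TZVP on geometries from B3LYP-D3(BJ)/def2-SVP in the gas phase and every barrier as measured from the minimum at the reactant end of the path. For this step it gives a barrier of 39.4 kcal/mol at ωB97M-V/def2-TZVP//B3LYP-D3(BJ)/def2-SVP in the gas phase, in free energy (low modes after Grimme, 1 atm), above the minimum at the reactant end of the path. The blind forecast of 34.0 kcal/mol for the barrier in free energy (low modes after Grimme, 1 atm) above the minimum at the reactant end of the path at ωB97M-V/def2-TZVP//B3LYP-D3(BJ)/def2-SVP in the gas phase was 5.4 kcal/mol too low. Between ether and ketone stands a reaction energy of 10.6 kcal/mol at ωB97M-V/def2-TZVP//B3LYP-D3(BJ)/def2-SVP in the gas phase, in free energy (low modes after Grimme, 1 atm), between the minima at the two ends of the path.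

Next, the geometry of the saddle point. The optimised structure has a C2-C4 distance of 2.21 Å at the transition state, against a C2-C4 distance of 1.57 Å at the product end of the path. The blind forecast of 2.25 Å for C2-C4 at the transition state was 0.04 Å too long, which counts as a hit. For the breaking bond the pair is an O11-C3 distance of 1.42 Å at the reactant end of the path and an O11-C3 distance of 2.16 Å at the transition state. The forecast of 1.98 Å for O11-C3 was 0.18 Å too short.

Then the electrons. The bond orders are of Wiberg's kind, in the IAO basis and the charges are IAO charges, at B3LYP-D3(BJ)/def2-SVP. Around the six-ring, the carbonyl bond carries a bond order of 1.47 for C9-O11 at the transition state and the new alkene bond a bond order of 1.53 for C3-C6. The old alkene bond stands at a bond order of 1.42 for C6-C4. The oxygen has -0.33 e on O11 at the reactant end of the path and -0.45 e on O11 at the transition state. The other end of the breaking bond has -0.04 e on C3 at the reactant end of the path and -0.15 e on C3 at the transition state.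

Last, how far the two main bonds have come. The forming bond carries a bond order of 0.36 for C2-C4 and the breaking bond a bond order of 0.27 for O11-C3. C2-C4 stands at 39% of its change in bond order, and O11-C3 stands at 71% of its change in bond order. Along the path the bonds change in one stage, and along the path O11-C3 changes before C2-C4. The two forming and breaking bonds have made 55% of their change in bond order on average at the transition state, with a synchronicity of 0.70 at the transition state. The blind forecast that the transition state would be central holds: the saddle point is central.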